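I start at the reactant end of the path, with the ring closed and every bond as drawn. Here is the step: `N#Cc1ccc(-c2ccc([C:3]3=[CH:9][C:7](=[O:5])[C:10](=[O:4])[O:2]3)cc2)cc1>>N#Cc1ccc(-c2ccc([C:3]([CH:9]=[C:7]=[O:5])=[O:2])cc2)cc1.[C-:10]#[O+:4]`. As drawn, from left to right, this step is a loss of carbon monoxide from a furan-2,3-dione to an alpha-oxoketene.

Now I read the structure. The oxygen-containing ring has five atoms. I walk round it: O2, C3, C9, C7, C10, then O2 again. C3 carries a benzene ring, and that benzene ring carries a second one with the cyano group on it. C3 and C9 share the ring's carbon-carbon double bond. C9 carries the ring's one hydrogen. C7 holds O5 as a carbonyl oxygen. C10 holds O4 the same way. So the two carbonyl carbons are bonded to each other through C10-C7.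

Now the right side of the arrow. C10 and O4 leave as carbon monoxide. For that, C10 must give up both of its ring bonds. I write them down: O2-C10 breaks and C10-C7 breaks. That makes two bonds broken, and the drawing shows none formed. The remaining ring atoms stay joined as one open chain: O2, C3, C9, C7, with O5 at the end. In that chain O2-C3 rises to a double bond. C7-C9 rises to a double bond. C9-C3 drops to a single bond. In the carbon monoxide that leaves, C10-O4 rises to a triple bond. C3 ends up bonded to O2, C9 and the benzene ring. C7 ends up bonded to C9 and O5 alone. The two benzene rings and the cyano group stay as drawn.

That is my list of changes. Now I fix my terms for the path. What follows is electronic energy at B3LYP-D3(BJ)/def2-SVP in the gas phase wherever nothing else is named, with each barrier counted from the minimum at the reactant end of the path. By bond order is meant the Wiberg bond order in the IAO basis, by charge the IAO charge.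

The bonds to watch are O2-C10 and C10-C7, the two that hold C10 in the ring. 2% into the stretch of the path in which the bonds change, the electronic energy at B3LYP-D3(BJ)/def2-SVP in the gas phase stands at 5.8 kcal/mol above the minimum at the reactant end of the path; O2-C10 is 1.49 Å long (bond order 0.87), C10-C7 is 1.62 Å long (0.83).

Do these two bonds go at once, or one after the other? Along the path O2-C10 changes before C10-C7. Where along the path does each bond reach its midpoint? O2-C10 is half changed at 26% of the stretch of the path in which the bonds change, and C10-C7 is half changed at 43% of that stretch.

Where does the transition state lie? The transition state comes at 49% of that stretch. Is that early or late? Judged by how far the bond changes have come, the transition state is late. And which of the two bonds has come further there? At the transition state, C10-C7 is less advanced than O2-C10. The path runs in one stage.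

How high is that saddle? The calculation finds a barrier in electronic energy above the minimum at the reactant end of the path at B3LYP-D3(BJ)/def2-SVP in the gas phase that comes to 28.2 kcal/mol. Beside it stands a barrier in electronic energy above the minimum at the reactant end of the path at ωB97M-V/def2-TZVP//B3LYP-D3(BJ)/def2-SVP in the gas phase that comes to 27.9 kcal/mol.

I go on to C10 and its two bonds once more. 98% into the stretch of the path in which the bonds change, the electronic energy at B3LYP-D3(BJ)/def2-SVP in the gas phase stands at 23.3 kcal/mol above the minimum at the reactant end of the path; O2-C10 is 2.48 Å long (bond order 0.07), C10-C7 is 2.70 Å long (0.05). The point at 98% of that stretch is not the path's end: its energy stands 4.3 kcal/mol above the minimum at the product end of the path. The whole step carries a 19.0 kcal/mol reaction energy in electronic energy between the minima at the two ends of the path at B3LYP-D3(BJ)/def2-SVP in the gas phase.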